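The 3,5-difluorophenyl member reacts as `C[C:6]1=[CH:9][CH:3]=[C:7](c2cc(F)cc(F)c2)[CH2:10][S:5](=O)(=O)[CH2:2]1>>C[C:6](/[CH:9]=[CH:3]\[C:7](c1cc(F)cc(F)c1)=[CH2:10])=[CH2:2].O=[S:5]=O`, and the 2-chlorophenyl member reacts as `C[C:6]1=[CH:9][CH:3]=[C:7](c2ccccc2Cl)[CH2:10][S:5](=O)(=O)[CH2:2]1>>C[C:6](/[CH:9]=[CH:3]\[C:7](c1ccccc1Cl)=[CH2:10])=[CH2:2].O=[S:5]=O`. Read from left to right, both reactions drawn here are of one class: each is a cheletropic loss of sulfur dioxide from a 2,7-dihydrothiepine 1,1-dioxide to a hexa-1,3,5-triene whose middle double bond is cis along the chain.

The two structures differ in one group, the aryl group on C7: the 3,5-difluorophenyl member carries a phenyl ring with fluorine at both meta positions, and the 2-chlorophenyl member carries a phenyl ring with chlorine at one ortho position. Each reactant contains a seven-membered ring of six carbon atoms and one sulfur atom. The ring runs through S5, C2, C6, C9, C3, C7 and C10, and C10 is bonded back to S5. S5 bears two oxygen atoms, C2 and C10 are methylene carbons, and C6 bears a methyl group. The ring double bonds are C9-C6 and C7-C3. In both reactions, two bonds break, C10-S5 and C2-S5, and the drawing shows no bond between atoms that were unbonded in the reactant. Along the carbon chain, C6-C2, C3-C9 and C10-C7 each rise to a double bond, while C9-C6 and C7-C3 each drop to a single bond. The changed group stands on C7, which is next to C10, one of the two carbon atoms that lose their bond to S5. The products are sulfur dioxide, made up of S5 and its two oxygen atoms, and an open-chain triene running from C2 to C10, with the methyl group on C6 and the aryl group on C7.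

Both kinds of energy rest on the geometries computed at B3LYP-D3(BJ)/def2-SVP, and the harmonic frequencies are computed there too; both members' barriers are counted from the reactant at its lowest located minimum; a gap is called only where it is larger than 1.0 kcal/mol; all barriers here come from one level, B3LYP-D3(BJ)/def2-SVP, in the gas phase; the zero-point-corrected energy is the electronic energy plus the zero-point energy of the harmonic vibrations. The barriers in electronic energy are 22.7 kcal/mol for the 3,5-difluorophenyl member and 20.1 kcal/mol for the 2-chlorophenyl member, a gap of 2.6 kcal/mol with the 2-chlorophenyl member as the lower. In the zero-point-corrected energy, the 3,5-difluorophenyl member has a barrier of 20.1 kcal/mol and the 2-chlorophenyl member one of 17.5 kcal/mol; the gap is 2.6 kcal/mol, and the lower barrier is the 2-chlorophenyl member's. The 3,5-difluorophenyl member's barrier moves by -2.6 kcal/mol from electronic energy to the zero-point-corrected energy, the 2-chlorophenyl member's by -2.6 kcal/mol: taken as the 2-chlorophenyl member's barrier less the 3,5-difluorophenyl member's, the gap is -2.6 kcal/mol before the change and after, no move to the tenth. With 128 pairs of 92 reactions of this class counted, the sizes of the moves have these medians: 2.8 kcal/mol for a barrier, 0.1 kcal/mol for a gap; for eight of ten gaps the move is 0.2 kcal/mol or less; 67 of the pairs have a gap that is called in electronic energy: in the zero-point-corrected energy the order is kept in 62 of these, turned round in none and too close to call in 5; the count holds this pair too. As for a further pair of this class, what the gap is in electronic energy serves as the estimate in the zero-point-corrected energy, and 0.2 kcal/mol is what eight of ten keep within; against a gap's 0.1 kcal/mol, a barrier's own median move is 2.8 kcal/mol: twice as much or more; how true the harmonic treatment is lies outside these numbers. Here the gap moves by 0.0 kcal/mol and so lies within the 0.2 kcal/mol that eight of ten keep; the order of the two holds, with the 2-chlorophenyl member the lower in electronic energy as in the zero-point-corrected energy.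

How often such an estimate holds was counted on some computed cases of the class; for further cases it may hold less often.

Outside that comparison, on the same geometries, the more reliable ωB97M-V/def2-TZVP gives electronic barriers of 38.5 kcal/mol for the 3,5-difluorophenyl member and 37.8 kcal/mol for the 2-chlorophenyl member. By those values the two barriers are too close to rank. With zero-point energy, by the same corrections as above, they become 35.9 kcal/mol for the 3,5-difluorophenyl member and 35.2 kcal/mol for the 2-chlorophenyl member, so there the two barriers are too close to rank.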